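`C/[CH:5]=[C:3](\N)[CH:4]=[CH2:7]`

As drawn, both members are open dienes that carry an amino group on C3, the inner carbon bonded to C5 and to C4. The reaction of the methyl member is `C/[CH:5]=[C:3](\N)[CH:4]=[CH2:7]>>C[C@H:5]1[CH2:7][CH:4]=[C:3]1N`, that of the amino member `N/[CH:5]=[C:3](\N)[CH:4]=[CH2:7]>>N[C@H:5]1[CH2:7][CH:4]=[C:3]1N`. In each a new bond C5-C7 forms between the two chain ends and closes a cyclobutene; C3-C5 drops to a single bond, C3-C4 rises to a double bond, and C4-C7 drops to a single bond. The one change sits on C5 itself, an atom that takes up the new bond: a methyl group in `C=C/C(N)=C/C`, a second amino group in `C=C/C(N)=C/N`.

From the structures alone, the forecaster reasoned that two effects would oppose each other. An amino group on the chain end was expected to stabilise the open diene through conjugation that would be given up once C5 is saturated, and the forecaster thought that this alone would raise the barrier of the amino member. Against this, the forecaster argued that a nitrogen lone pair turning outward on C5 should stabilise the transition state by interacting with the developing bond, and that a methyl group would do so to a weaker degree. The forecaster judged that the second effect would outweigh the other, and it reasoned that the margin should be trimmed by the conjugation in the reactant and by the amino group already present on C3. The amino member was therefore expected to have the lower barrier.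

For the energies, the level is ωB97M-V/def2-TZVP//B3LYP-D3(BJ)/def2-SVP in the gas phase and the energies are given in electronic energy, unless something else is named; a barrier is counted from the minimum at the reactant end of the path. On the order of the two members, the blind forecast that the amino member would have the lower barrier holds: the barrier in electronic energy above the minimum at the reactant end of the path at ωB97M-V/def2-TZVP//B3LYP-D3(BJ)/def2-SVP in the gas phase for the amino member, 34.2 kcal/mol, is lower than that for the methyl member, 41.2 kcal/mol. From one member to the other, the barrier in electronic energy above the minimum at the reactant end of the path at ωB97M-V/def2-TZVP//B3LYP-D3(BJ)/def2-SVP in the gas phase of the amino member lies 7.0 kcal/mol below that of the methyl member. The blind forecast of 3.0 kcal/mol for the gap by which the amino member would lie below the other, both barriers taken in electronic energy above the minimum at the reactant end of the path at ωB97M-V/def2-TZVP//B3LYP-D3(BJ)/def2-SVP in the gas phase, came out 4.0 kcal/mol too small.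

The bond to ask about next is the one made at the substituted carbon. In the optimised saddle points, C5-C7 at the transition state of the methyl member, 2.16 Å, and that bond at the transition state of the amino member, 2.16 Å, are about the same. Here by bond order is meant the Wiberg bond order in the IAO basis, at B3LYP-D3(BJ)/def2-SVP. By that count, the share of its change in bond order that C5-C7 has made at the transition state of the amino member, 52%, is smaller than that at the transition state of the methyl member, 58%. As to position along the path, the transition state is central in both members. Where the step ends is the remaining point: the reaction energy in electronic energy between the minima at the two ends of the path at ωB97M-V/def2-TZVP//B3LYP-D3(BJ)/def2-SVP in the gas phase for the methyl member, 4.2 kcal/mol, and that for the amino member, 4.2 kcal/mol, are about the same. With the functional used for the geometries, the methyl member has a barrier of 40.4 kcal/mol in electronic energy above the minimum at the reactant end of the path at B3LYP-D3(BJ)/def2-SVP in the gas phase for the methyl member. The amino member has a barrier of 33.1 kcal/mol in electronic energy above the minimum at the reactant end of the path at B3LYP-D3(BJ)/def2-SVP in the gas phase for the amino member.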